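Start at the reactant end of the path, before any bond has started to change. Keep the whole reaction in front of you: `CC(=O)[N-:9][N+:7](C)=[CH2:3].N#C[CH:1]=[CH2:5]>>CC(=O)[N:9]1[N:7](C)[CH2:3][CH2:5][C@@H:1]1C#N`. The step drawn here, read from left to right, is a 1,3-dipolar cycloaddition of an azomethine imine to an alkene.

What are you holding at this end? Two molecules. The azomethine imine is `CC(=O)[N-:9][N+:7](C)=[CH2:3]`, and the alkene is `N#C[CH:1]=[CH2:5]`. Read the azomethine imine along its chain of three atoms: N9, N7, C3. N9 carries a formal negative charge and an acetyl group. N7 carries a formal positive charge and a methyl group, and it is joined to N9 by a single bond and to C3 by a double bond. C3 is a methylene end, with two hydrogens and no further group.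

And the alkene? Its double bond joins C1 and C5. C5 is a methylene end with no substituent. C1 bears one hydrogen and the cyano group.

Which bonds have to change? Read the labels on both sides of the arrow. C3 meets C5, and the new bond C3-C5 forms. N9 meets C1, and the new bond N9-C1 forms. That makes two new bonds in the same step, and none of the drawn bonds breaks. C3-N7 drops to a single bond. C5-C1 drops to a single bond.

What stands at the product end? The product `CC(=O)[N:9]1[N:7](C)[CH2:3][CH2:5][C@@H:1]1C#N` has a five-membered ring. Walk around it: N9, N7, C3, C5, C1, and back to N9. The nitrogen-nitrogen bond stays in place as a ring bond, and the formal charges on N9 and N7 are gone as drawn. N9 still bears its acetyl group and is now bonded to C1 as well. N7 still bears its methyl group. C3 and C5 are now two neighbouring methylene groups of the ring. C1 bears the cyano group and one hydrogen, and it is drawn with a defined configuration. So the carbon with the cyano group is bonded directly to the nitrogen with the acetyl group.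

And between these two ends? The path runs through the exo transition state.

How far a bond has come means the share that it has made of its change in Wiberg bond order between the path's two ends; energies are electronic, at B3LYP-D3(BJ)/def2-SVP, in the gas phase, counted from the complex of the two partners. The barrier comes to 4.6 kcal/mol, the reaction energy to -37.4 kcal/mol. At the saddle point C3-C5 measures 2.18 Å (bond order 0.37) and N9-C1 measures 2.39 Å (bond order 0.22). The 120 steps of its class, computed alike, have a median of 31% for how far the two forming bonds have come at the saddle point, and eight of ten lie between 27% and 34%; here it is 27% on the mean: this step lies at the lower edge of that span. Up to a reaction energy of -37.5 kcal/mol, their median, these steps make up the more downhill half, with saddle points at a median of 31%; the other half at 32%: in this class the two halves do not part clearly; this step is of the less downhill half. Its class beside two others computed alike, in the order of their median reaction energies; each gives that median and the median of how far the bonds have come at the saddle points: this step's own class, 120 steps: -37.5 kcal/mol, 31%; 120 steps of the kind a propargyl Claisen-type [3,3]-sigmatropic rearrangement to an allene: -24.9 kcal/mol, 38%; 44 steps of the kind a loss of carbon dioxide from a 1,3,4-oxathiazol-2-one to a nitrile sulfide: +8.6 kcal/mol, 62%.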